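`COC(=O)c1ccc(/[C:2]([CH3:6])=[CH:1]/[CH:4]=[O:3])cc1>>COC(=O)c1ccc([C:2](=[CH2:6])/[CH:1]=[CH:4]\[OH:3])cc1`

`CC/[C:2]([CH3:6])=[CH:1]/[CH:4]=[O:3]>>CC[C:2](=[CH2:6])/[CH:1]=[CH:4]\[OH:3]`

As drawn, from left to right, either reaction is a [1,5] sigmatropic shift of hydrogen from a methyl group, cis to the carbonyl group, to the oxygen of an enone or enal, giving a dienol.

The single change between the two structures is the group on C2: in the 4-(methoxycarbonyl)phenyl member it is a benzene ring with a methyl ester para to C2, and in the ethyl member it is an ethyl group. The rest of the two reactants is the same chain. O3 is the aldehyde oxygen, double-bonded to C4; C4 is joined to C1; C1 is double-bonded to C2; and C2 also bears the methyl carbon C6, which carries H6. In both reactions H6 passes from C6 to O3: the H6-C6 bond breaks and the H6-O3 bond forms. C6-C2 rises to a double bond, C2-C1 drops to a single bond, C1-C4 rises to a double bond, and C4-O3 drops to a single bond. The varied group is attached directly to C2, an atom that stands in two of these four carbon-carbon and carbon-oxygen changes and is the neighbour of C6, the carbon that gives up H6. The bond from C2 to the varied group is drawn alike on both sides of each reaction, and the ester group of the 4-(methoxycarbonyl)phenyl member lies across the benzene ring from C2. Each product is a dienol: O3 bears the former H6 as a hydroxyl group on C4, C2 and O3 stand cis across C1-C4, and C6 is a methylene end on C2, which still carries the varied group.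

All barriers here are electronic energies from one level, B3LYP-D3(BJ)/def2-SVP; both members' barriers are counted from the reactant at its lowest located minimum; which barrier is the lower is said only for gaps over 1.0 kcal/mol; no structure is optimised anew in the solvent model: the geometries are the gas-phase ones.

For the 4-(methoxycarbonyl)phenyl member the barrier in the gas phase is 26.4 kcal/mol, for the ethyl member it is 27.8 kcal/mol: the two lie 1.4 kcal/mol apart, and the 4-(methoxycarbonyl)phenyl member has the lower barrier.

In a conductor-like polarizable continuum model of toluene the calculation gives 27.0 kcal/mol for the 4-(methoxycarbonyl)phenyl member and 28.3 kcal/mol for the ethyl member: the two lie 1.3 kcal/mol apart, and the 4-(methoxycarbonyl)phenyl member has the lower barrier.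

The barriers move by +0.6 kcal/mol for the 4-(methoxycarbonyl)phenyl member and by +0.5 kcal/mol for the ethyl member between the gas phase and the conductor-like model of toluene: the gap (the ethyl member's barrier less the 4-(methoxycarbonyl)phenyl member's) goes from +1.4 kcal/mol to +1.3 kcal/mol and so moves by 0.1 kcal/mol.

Among 148 counted pairs that 120 reactions of the class form, 0.6 kcal/mol is the median size of a barrier's move and 0.1 kcal/mol that of a gap's; eight of ten gaps move by 0.2 kcal/mol or less; of the 54 pairs whose gap is called in the gas phase, the order in the conductor-like model of toluene is the same in 48, the reverse in none and too close to call in 6; this pair is one of those counted.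

When a further pair of the class is taken up, carry the gap over from the gas phase to the conductor-like model of toluene unchanged and allow 0.2 kcal/mol, which covers eight cases of ten; a barrier by itself moves by 0.6 kcal/mol in the median, at least twice as far as a gap (0.1 kcal/mol); these numbers leave aside how near the continuum model comes to the truth.

For this pair the gap's move is 0.1 kcal/mol: within the 0.2 kcal/mol that covers eight cases of ten; the 4-(methoxycarbonyl)phenyl member has the lower barrier in the gas phase and in the conductor-like model of toluene alike: the order holds.

How often such an estimate holds was counted on some computed cases of the class; for further cases it may hold less often.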